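The question is how high the barrier of the step `C/[C:4]([CH:9]=[CH2:6])=[CH:8]/[CH3:3]>>C/[C:4](=[CH:9]/[CH3:6])[CH:8]=[CH2:3]` stands, and what that number depends on.

C3 is a methyl carbon that carries H3, and it sits on C8. C8 is double-bonded to C4, which bears a second methyl group and the vinyl group made up of C9 and C6. C6 is the terminal methylene carbon. In the product, C6 carries the former H3 and is the methyl carbon, while C3 is the terminal methylene carbon. So H3-C3 breaks and H3-C6 forms. Along the chain, C3-C8 rises to a double bond, C8-C4 drops to a single bond, C4-C9 rises to a double bond and C9-C6 drops to a single bond.

As drawn, from left to right, this step is a [1,5]-sigmatropic hydrogen shift.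

The molecules on the two sides of this step are the same, though atoms have changed places: the step is degenerate.

The forecaster reasoned that C3 and C6 had to come within reach of each other. It expected the lowest minimum of the reactant to be a form that would have to twist before reacting, so a conformational cost should be folded into the barrier. The forecaster judged a hydrogen transfer between two carbons to be intrinsically demanding. The forecaster reasoned that the shift was degenerate and that the two sides should lie level in energy.

Now the energies. Unless something else is named, an energy here is an electronic energy at ωB97M-V/def2-TZVP on geometries from B3LYP-D3(BJ)/def2-SVP in the gas phase and a barrier is counted from the reactant at its lowest located minimum. The climb to the saddle point comes out as a 39.5 kcal/mol barrier above the reactant at its lowest located minimum, in electronic energy at ωB97M-V/def2-TZVP//B3LYP-D3(BJ)/def2-SVP in the gas phase. The blind forecast of 37.0 kcal/mol for the barrier in electronic energy above the reactant at its lowest located minimum at ωB97M-V/def2-TZVP//B3LYP-D3(BJ)/def2-SVP in the gas phase lies 2.5 kcal/mol under the calculated value.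

From where else can the count start? The path itself begins in a minimum of its own, and the count from there yields a 37.2 kcal/mol barrier above the minimum at the reactant end of the path, in electronic energy at ωB97M-V/def2-TZVP//B3LYP-D3(BJ)/def2-SVP in the gas phase.

The next question is the level of theory. Level after level on the same structures (the saddle point and the minima on both sides, from B3LYP-D3(BJ)/def2-SVP), the barrier in electronic energy above the reactant at its lowest located minimum in the gas phase reads 36.2 kcal/mol at B3LYP-D3(BJ)/def2-SVP, 38.2 kcal/mol at B3LYP/6-31G(d), 35.2 kcal/mol at PBE0-D3(BJ)/def2-TZVP, 38.9 kcal/mol at ωB97X-D/6-311+G(d,p) and 39.5 kcal/mol at ωB97M-V/def2-TZVP. Three shifts against the level of the geometries fill in this comparison. For the first of them, set against B3LYP-D3(BJ)/def2-SVP, B3LYP/6-31G(d)//B3LYP-D3(BJ)/def2-SVP raises the barrier, counted from the reactant at its lowest located minimum, by 2.0 kcal/mol; both barriers are in electronic energy in the gas phase. The second runs like this: set against B3LYP-D3(BJ)/def2-SVP, PBE0-D3(BJ)/def2-TZVP//B3LYP-D3(BJ)/def2-SVP moves the barrier, counted from the reactant at its lowest located minimum, by 1.0 kcal/mol: the two values count as about the same; both barriers are in electronic energy in the gas phase. Then comes the third: set against B3LYP-D3(BJ)/def2-SVP, ωB97X-D/6-311+G(d,p)//B3LYP-D3(BJ)/def2-SVP raises the barrier, counted from the reactant at its lowest located minimum, by 2.7 kcal/mol; both barriers are in electronic energy in the gas phase.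

That leaves the place where the step leads. The step ends at a 0.0 kcal/mol reaction energy between the minima at the two ends of the path, in electronic energy at ωB97M-V/def2-TZVP//B3LYP-D3(BJ)/def2-SVP in the gas phase. The calculation also has a 0.0 kcal/mol reaction energy between the reactant and the product, each at its lowest located minimum, in electronic energy at ωB97M-V/def2-TZVP//B3LYP-D3(BJ)/def2-SVP in the gas phase. The same path shows a 0.0 kcal/mol reaction energy between the minima at the two ends of the path, in electronic energy at B3LYP-D3(BJ)/def2-SVP in the gas phase. The blind forecast of 0.0 kcal/mol for the reaction energy in electronic energy between the reactant and the product, each at its lowest located minimum at ωB97M-V/def2-TZVP//B3LYP-D3(BJ)/def2-SVP in the gas phase is exactly the calculated value and counts as a hit.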